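`C[C:4]#[N+:8][CH2-:1].CS[C:9](C)=[CH2:7]`

The bonds to be made are C4-C7 and C1-C9, and no bonded pair of atoms has to part, in `C[C:4]#[N+:8][CH2-:1].CS[C:9](C)=[CH2:7]>>CS[C@@:9]1(C)[CH2:1][N:8]=[C:4](C)[CH2:7]1`.

As drawn, from left to right, this step is a 1,3-dipolar cycloaddition of a nitrile ylide to an alkene.

Which atoms does each molecule bring? The nitrile ylide `[CH2-:1][N+:8]#[C:4]C` brings C1, a methylene carbon with the formal negative charge, and C4, which bears a methyl group. Between them stands N8, with the formal positive charge and a triple bond to C4. The alkene `[CH2:7]=[C:9](C)SC` brings C7, a terminal methylene carbon, and C9, which bears a methyl group and a methylthio group.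

What becomes of the multiple bonds? C7-C9 drops to a single bond. N8 ends doubly bonded to C4, and neither N8 nor C1 has a formal charge left.

What is made? The product `CS[C@@:9]1(C)[CH2:1][N:8]=[C:4](C)[CH2:7]1` is a five-membered ring of C1, N8, C4, C7 and C9, with C9 drawn as a stereocentre.

Each barrier stands above the separated molecules; every structure stays as optimised in the gas phase; a solvent model changes the energy alone; the level is B3LYP-D3(BJ)/def2-SVP throughout, and the kind of energy is electronic. From the gas phase to a conductor-like polarizable continuum model of acetonitrile this step's barrier goes from 3.5 kcal/mol to 5.1 kcal/mol: a change of +1.6 kcal/mol. Among the steps counted for the class, 166 in all, the median shift of the barrier is +1.8 kcal/mol; eight of ten lie between +0.8 kcal/mol and +2.7 kcal/mol; this step belongs to those counted and lies within that span. When a further step of the class is taken up, add 1.8 kcal/mol to the value in the gas phase, and the result estimates that step's barrier in the conductor-like model of acetonitrile; that estimate has a margin of 1.0 kcal/mol, the span's greatest distance from the median; the margin is on the shift alone, not on how true the continuum model is; more than half of the median shift is margin here (1.0 kcal/mol of 1.8 kcal/mol): the direction carries to a further step, the size much less so. Taking this step as the case, 3.5 kcal/mol plus 1.8 kcal/mol is 5.3 kcal/mol, while the conductor-like model of acetonitrile gives 5.1 kcal/mol, and that leaves 0.2 kcal/mol, inside the margin; without the 1.8 kcal/mol of the rule the gap is 1.6 kcal/mol.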